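`C[C:6](C)=[N+:8]=[N-:7].C[C:1](C)=[CH2:3]>>C[C:6]1(C)[N:8]=[N:7][C:1](C)(C)[CH2:3]1`

`C[C:6](C)=[N+:8]=[N-:7].C[C:1](C=O)=[CH2:3]>>C[C:6]1(C)[N:8]=[N:7][C@:1](C)(C=O)[CH2:3]1`

The two reactions shown share their class: either one, taken from left to right as drawn, is a 1,3-dipolar cycloaddition of a diazo compound to an alkene.

One group separates the two reactions: the methyl member has a methyl group on C1 where the formyl member has a formyl group. The left-hand side of each holds two molecules. One is the same diazo compound in both, a chain C6, N8, N7 with two double bonds, a positive formal charge on N8 and a negative one on N7, and two methyl groups on C6. The other is an alkene with the double bond C3-C1, where C3 is a methylene end and C1 carries a methyl group plus the group that varies. The right-hand side of each is a single molecule, built on a five-membered ring with two neighbouring nitrogen atoms. In both reactions C6-C3 forms, and N7-C1 forms. C6-N8 drops to a single bond, and C3-C1 drops to a single bond. The formal charges on N8 and N7 are gone. The changed group sits directly on C1 on each side: on the left on a carbon of the double bond, on the right on the ring carbon bonded to N7 and C3.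

Structures are not part of the comparison: reactants and products are those of B3LYP-D3(BJ)/def2-SVP, and so are the harmonic frequencies; the four reaction energies are computed at B3LYP-D3(BJ)/def2-SVP for the gas phase; for both members the reaction energy is taken between the separate, relaxed molecules of the two sides, right-hand side less left-hand side; which member has the lower, that is the more negative, reaction energy is said only for differences above 1.0 kcal/mol; zero-point correction means adding, for each molecule, the energy that its harmonic vibrations keep at absolute zero. In electronic energy the methyl member shows a reaction energy of -36.2 kcal/mol, the formyl member one of -32.2 kcal/mol: a difference of 4.0 kcal/mol, and the methyl member lies lower. In the zero-point-corrected energy the reaction energy of the methyl member is -31.4 kcal/mol and that of the formyl member -27.9 kcal/mol: the methyl member is lower in reaction energy by 3.5 kcal/mol. On paper, the formyl member's reaction forwards and the methyl member's backwards add up to an exchange, whose energy is the formyl member's reaction energy less the methyl member's. The shifts from electronic energy to the zero-point-corrected energy are +4.8 kcal/mol (the methyl member) and +4.3 kcal/mol (the formyl member); the difference reads +4.0 kcal/mol in electronic energy and +3.5 kcal/mol in the zero-point-corrected energy and so changes by 0.5 kcal/mol. From 150 reactions of this class 132 pairs were formed and counted: a pair's difference changes by a median of 0.2 kcal/mol, against 5.4 kcal/mol for a reaction energy alone, both as sizes; in eight pairs out of ten the change is 0.4 kcal/mol or less; a lower member is named in electronic energy in 92 pairs; in the zero-point-corrected energy that member stays lower in 87, gives way in none, and the call is too close in 5; this pair is part of that count. For one more pair from the class, the difference in electronic energy serves as the estimate in the zero-point-corrected energy, to within 0.4 kcal/mol eight times out of ten; the ranking is kept in 87 of 92 ranked pairs; single reaction energies are shifted at least twice as much, 5.4 kcal/mol against 0.2 kcal/mol in the median; whether the harmonic treatment is right in itself, these counts do not say. Held against that rule, this pair's difference changes by 0.5 kcal/mol, outside the rule's 0.4 kcal/mol; and the methyl member keeps the lower reaction energy from electronic energy to the zero-point-corrected energy.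

How often such an estimate holds was counted on some computed cases of the class; for further cases it may hold less often.

With the geometries unchanged, a better level, ωB97M-V/def2-TZVP, gives electronic reaction energies of -43.8 kcal/mol for the methyl member and -39.9 kcal/mol for the formyl member.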